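`[H]/[N:11]=[C:2]1\[O:3][C:14](=O)[CH:8]=[CH:4]1>>O=[C:14]=[CH:8][C@@H:4]1[NH:11][C:2]1=[O:3]` is the first reaction and `O[C:13]#[C:1][CH2:5]O>>[H]/[O+]=[C-:13]/[CH:1]=[CH:5]\O` is the second reaction. Question to carry through these notes: do the two barriers keep their order and their distance from each other on the way from electronic energy to free energy?

Structures before any energy. The first reaction starts from `[H]/[N:11]=[C:2]1\[O:3][C:14](=O)[CH:8]=[CH:4]1`. It is a five-membered ring made of C2, O3, C14, C8 and C4. O3 is the ring oxygen, bonded to both C2 and C14. C14 carries a carbonyl oxygen outside the ring, which with O3 makes a cyclic ester. C2 carries the imine nitrogen N11 outside the ring through a double bond, and N11 bears one hydrogen. C8 and C4 share the ring's carbon-carbon double bond, and each bears one hydrogen.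

The product is `O=[C:14]=[CH:8][C@@H:4]1[NH:11][C:2]1=[O:3]`. Here C4, N11 and C2 make a three-membered ring. C2 is now a carbonyl carbon with O3 as its oxygen, and N11 is a ring nitrogen that still bears its hydrogen, which gives a cyclic amide. C4 bears a hydrogen and a side chain. That chain is C8, with its hydrogen, double-bonded to C14, and C14 keeps its old carbonyl oxygen: a ketene group. C4 is drawn as a stereocentre, which it was not at the start.

Bond by bond: one bond forms and one breaks. N11-C4 forms, and the three-membered ring is there. C14-O3 breaks, and the five-membered ring is open. Four bonds change order as drawn. C4-C8 drops to a single bond. C8-C14 rises to a double bond. C2-O3 rises to a double bond. N11-C2 drops to a single bond. C2 and C4 stay joined throughout, and the hydrogens on N11, C4 and C8 stay on their atoms. At the transition state the reacting atoms form a ring of six atoms: N11, C2, O3, C14, C8 and C4.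

The second reaction starts from `O[C:13]#[C:1][CH2:5]O`, an open chain of three carbons. C13 and C1 share a triple bond, and C13 bears a hydroxyl group. C5 is a methylene carbon with a hydroxyl group of its own and two hydrogens, one of them H5.

Its product is `[H]/[O+]=[C-:13]/[CH:1]=[CH:5]\O`, still an open chain. The former H5 now stands on C1. C1 and C5 share a double bond, and C5 keeps its hydroxyl group and its other hydrogen. C13 has just two neighbours, C1 and its oxygen. The drawing puts a negative formal charge on C13, a positive one on that oxygen and a double bond between the two, and the oxygen still bears its hydrogen.

Bond by bond again: one bond forms and one breaks. C1-H5 forms. C5-H5 breaks. C13-C1 drops to a single bond. C5-C1 rises to a double bond. At the transition state three of the four named atoms form a ring, and a bond that changes lies outside it.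

Side by side, read off the drawings. Alike: each is an isomerisation of a neutral molecule, each has one bond forming and one breaking, and each reshuffles multiple bonds around that pair. Unlike: one molecule holds a nitrogen and trades one ring for another, the other is a chain on both sides. One product is drawn with formal charges, the other has none. One product has a stereocentre and a ketene group, the other a carbon with two neighbours. On the counts that this comparison looks at, in the second reaction a hydrogen is among the atoms whose bonds form or break, in the first reaction none is; both start from one molecule and end as one.

Now the energies, with the conventions up front.

Each barrier is counted from the minimum at the reactant end of the path; all stand at ωB97M-V/def2-TZVP on geometries from B3LYP-D3(BJ)/def2-SVP in the gas phase. The frequencies at B3LYP-D3(BJ)/def2-SVP give the zero-point and thermal terms; the temperature is 298.15 K.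

The first reaction's barrier in kcal/mol: electronic energy 60.1; with zero-point energy 57.2; enthalpy 57.6; free energy (harmonic, 1 atm) 56.5; free energy (low modes after Grimme, 1 M) 56.5. From electronic energy to free energy, the second reaction's barrier in kcal/mol reads 55.8, 52.9 (zero-point energy added), 52.4 (enthalpy), 53.3 (free energy, harmonic, 1 atm), 53.4 (free energy, low modes after Grimme, 1 M).

What does the zero-point energy do to each? In the calculation, adding zero-point energy moves the first reaction's barrier by -2.9 kcal/mol and the second's by -2.9 kcal/mol: about the same step in both. What happens on the stretch behind the enthalpy? There, from enthalpy to free energy (harmonic, 1 atm) the second reaction's barrier shifts by +0.9 kcal/mol and the first reaction's by -1.1 kcal/mol; 2.0 kcal/mol lies between the two steps, and the higher one is the second reaction's. And the change of standard state?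

From 1 atm to 1 M neither free-energy barrier moves: in each reaction one species becomes one saddle point.

Where do the two zero-point steps stand among other computed reactions of their own kinds? Among the 4,051 computed reactions from one molecule with no hydrogen among the atoms whose bonds form or break the zero-point step has a median of -1.8 kcal/mol and its first and last tenth at -3.3 kcal/mol and -0.8 kcal/mol: the first reaction's, -2.9 kcal/mol, lies between these two tenths. -2.9 kcal/mol is the second reaction's zero-point step; the 2,900 computed reactions from one molecule with a hydrogen among the atoms whose bonds form or break have a median of -3.7 kcal/mol, with the first tenth at -5.5 kcal/mol and the last at -2.6 kcal/mol: it lies between the two tenths.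

Back to the opening question. In electronic energy the first reaction's barrier is the higher by 4.3 kcal/mol, in free energy (low modes after Grimme, 1 M) by 3.1 kcal/mol: the gap has shrunk by 1.2 kcal/mol.

What do many such pairs show for the zero-point step? Counted over computed pairs, in 81 of 100 pairs of this kind the zero-point step is the lower where a hydrogen is among the atoms whose bonds form or break; in this pair the two steps are about the same.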